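The ring of atoms in which the bonds change is the place to start, and you find it in the reaction as drawn: `FC(F)(F)[C:3]([CH:8]=[CH2:4])=[CH2:6].C[C:2]#[C:5]C#N>>C[C:2]1=[C:5](C#N)[CH2:6][C:3](C(F)(F)F)=[CH:8][CH2:4]1`. At the saddle point the reacting atoms form a ring of six atoms: C2, C5, C6, C3, C8 and C4.

What can you read off the drawing? The left-hand molecule carries a trifluoromethyl group on C3, and its carbon chain runs C6, C3, C8, C4, with double bonds at C3-C6 and C4-C8. The other molecule holds the triple bond C2-C5, with a methyl group on C2 and a cyano group on C5.

Which bonds must change? Two bonds form, C4-C2 and C6-C5. C3-C6 drops to a single bond, C4-C8 drops to a single bond, and C8-C3 rises to a double bond. C2-C5 is triple on the left of the arrow and double on the right. As drawn, from left to right, this step is a Diels-Alder reaction with an alkyne as the dienophile.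

The saddle point and the minima on both sides were optimised at B3LYP-D3(BJ)/def2-SVP, and every other level here is a single point on those structures. So what is open? How high is the barrier, what is the reaction energy, and how far do these numbers differ from level to level?

Unless something else is named, an energy here is an electronic energy at B3LYP-D3(BJ)/def2-SVP in the gas phase and a barrier is counted from the separated molecules. Our starting figure for this step is a 16.9 kcal/mol barrier at B3LYP-D3(BJ)/def2-SVP in the gas phase, in electronic energy, above the separated molecules. Beside it, the calculation places a -65.9 kcal/mol reaction energy at B3LYP-D3(BJ)/def2-SVP in the gas phase, in electronic energy, between the separate, relaxed molecules of the two sides.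

Now keep the name of that level and change the basis set. What do you get? One of the two other basis sets brings a 15.9 kcal/mol barrier at B3LYP-D3(BJ)/6-31G(d)//B3LYP-D3(BJ)/def2-SVP in the gas phase, in electronic energy, above the separated molecules. Its companion figure is a -66.4 kcal/mol reaction energy at B3LYP-D3(BJ)/6-31G(d)//B3LYP-D3(BJ)/def2-SVP in the gas phase, in electronic energy, between the separate, relaxed molecules of the two sides.

The remaining basis set for this name yields an 18.8 kcal/mol barrier at B3LYP-D3(BJ)/def2-TZVP//B3LYP-D3(BJ)/def2-SVP in the gas phase, in electronic energy, above the separated molecules. Alongside it stands a -59.5 kcal/mol reaction energy at B3LYP-D3(BJ)/def2-TZVP//B3LYP-D3(BJ)/def2-SVP in the gas phase, in electronic energy, between the separate, relaxed molecules of the two sides. With B3LYP-D3(BJ)/def2-SVP as the reference, B3LYP-D3(BJ)/def2-TZVP//B3LYP-D3(BJ)/def2-SVP gives a barrier, counted from the separated molecules, that is 1.9 kcal/mol higher, in electronic energy in the gas phase.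

Next, a second functional, taken in two basis sets. Here the calculation arrives at a 19.8 kcal/mol barrier at M06-2X/6-31G(d)//B3LYP-D3(BJ)/def2-SVP in the gas phase, in electronic energy, above the separated molecules. For the two sides of the arrow you have a -68.9 kcal/mol reaction energy at M06-2X/6-31G(d)//B3LYP-D3(BJ)/def2-SVP in the gas phase, in electronic energy, between the separate, relaxed molecules of the two sides. With B3LYP-D3(BJ)/def2-SVP as the reference, M06-2X/6-31G(d)//B3LYP-D3(BJ)/def2-SVP gives a barrier, counted from the separated molecules, that is 2.9 kcal/mol higher, in electronic energy in the gas phase.

And with the other basis set? You meet a 20.8 kcal/mol barrier at M06-2X/6-311+G(d,p)//B3LYP-D3(BJ)/def2-SVP in the gas phase, in electronic energy, above the separated molecules. Its partner is a -64.4 kcal/mol reaction energy at M06-2X/6-311+G(d,p)//B3LYP-D3(BJ)/def2-SVP in the gas phase, in electronic energy, between the separate, relaxed molecules of the two sides. With B3LYP-D3(BJ)/def2-SVP as the reference, M06-2X/6-311+G(d,p)//B3LYP-D3(BJ)/def2-SVP gives a barrier, counted from the separated molecules, that is 3.9 kcal/mol higher, in electronic energy in the gas phase.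

One functional remains on our list. For the saddle point it delivers a 22.6 kcal/mol barrier at ωB97X-D/def2-TZVP//B3LYP-D3(BJ)/def2-SVP in the gas phase, in electronic energy, above the separated molecules. The product side stands at a -66.7 kcal/mol reaction energy at ωB97X-D/def2-TZVP//B3LYP-D3(BJ)/def2-SVP in the gas phase, in electronic energy, between the separate, relaxed molecules of the two sides. With B3LYP-D3(BJ)/def2-SVP as the reference, ωB97X-D/def2-TZVP//B3LYP-D3(BJ)/def2-SVP gives a barrier, counted from the separated molecules, that is 5.7 kcal/mol higher, in electronic energy in the gas phase.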